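`FC(F)(F)[C:5]([CH:7]=[C:8]=[O:6])=[O:3].FC(F)(F)[C:9]#[CH:10]>>FC(F)(F)[c:5]1[cH:7][c:8](=[O:6])[c:9](C(F)(F)F)[cH:10][o:3]1`

`C[C:5](=[O:3])[CH:7]=[C:8]=[O:6].FC(F)(F)[C:9]#[CH:10]>>C[c:5]1[o:3][cH:10][c:9](C(F)(F)F)[c:8](=[O:6])[cH:7]1`

The two reactions shown share their class: either one, taken from left to right as drawn, is a [4+2] cycloaddition of an alpha-oxoketene with an alkyne to a 4H-pyran-4-one.

One group separates the two drawings: C5 bears a trifluoromethyl group in the trifluoromethyl member and a methyl group in the methyl member. The left-hand side of each reaction holds two molecules. One is the alpha-oxoketene, in which the carbonyl carbon C5, double-bonded to O3, is joined to C7, and C7 is double-bonded to the ketene carbon C8, which carries O6. The other is the alkyne, with a triple bond between C9 and C10 and a trifluoromethyl group of its own on C9. The right-hand side holds one molecule, a six-membered ring of O3, C5, C7, C8, C9 and C10, with O6 as the ketone oxygen on C8. Two bonds are new on the right-hand side, O3-C10 and C8-C9, and these two close the ring. No bond between two atoms is gone altogether. In the drawing, O3-C5 drops to a single bond, C7-C8 drops to a single bond, C10-C9 drops to a double bond, and C5-C7 rises to a double bond. The changed group sits on C5 on each side, an atom whose bonds change: on the left-hand side C5 is the carbonyl carbon, and on the right-hand side it is the ring carbon next to O3, the oxygen that bears the new bond to C10.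

Which member has the lower, that is the more negative, reaction energy is said only for differences above 1.0 kcal/mol; for both members the reaction energy is taken between the separate, relaxed molecules of the two sides, right-hand side less left-hand side; the four numbers rest on the structures optimised in the gas phase; neither the kind of energy nor the level changes: each number is an electronic reaction energy at B3LYP-D3(BJ)/def2-SVP.

In the gas phase the trifluoromethyl member shows a reaction energy of -66.5 kcal/mol, the methyl member one of -68.6 kcal/mol: a difference of 2.1 kcal/mol, and the methyl member lies lower.

In a conductor-like polarizable continuum model of acetonitrile, -66.4 kcal/mol is computed as the reaction energy of the trifluoromethyl member, -69.0 kcal/mol as that of the methyl member: a difference of 2.6 kcal/mol, and the methyl member lies lower.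

Subtracting the trifluoromethyl member's reaction energy from the methyl member's gives the energy of a formal exchange: the methyl member's reaction forwards, the trifluoromethyl member's backwards.

Between the gas phase and the conductor-like model of acetonitrile the shifts in reaction energy are +0.1 kcal/mol for the trifluoromethyl member, -0.4 kcal/mol for the methyl member; the difference between the two changes by 0.5 kcal/mol, from -2.1 kcal/mol to -2.6 kcal/mol.

For this class the count runs over 333 pairs, which draw on 229 reactions: this change of medium shifts a reaction energy by 0.9 kcal/mol and the difference within a pair by 0.4 kcal/mol, median sizes; in eight pairs out of ten the difference changes by at most 1.1 kcal/mol; ranking is possible in the gas phase for 217 pairs: in the conductor-like model of acetonitrile the ranking comes out the same in 196, opposite in 1, too close to call in 20; this pair is part of that count.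

For one more pair from the class, the difference in the gas phase is kept as the estimate in the conductor-like model of acetonitrile, with 1.1 kcal/mol either way covering eight cases out of ten; the ranking is kept in 196 of 217 ranked pairs; single reaction energies are shifted at least twice as much, 0.9 kcal/mol against 0.4 kcal/mol in the median; agreement between the two settings is counted; the accuracy of the continuum model is a separate matter.

The rule, applied to this pair, misses by 0.5 kcal/mol, within the 1.1 kcal/mol allowed; the ranking is the same both times: the methyl member lies lower in the gas phase and in the conductor-like model of acetonitrile.

How often such an estimate holds was counted on some computed cases of the class; for further cases it may hold less often.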